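`C[B:7](C)[C:4](C)(C)[C:8](c1ccco1)=[O:3]`

Two methyl groups, the boron atom B7 and the carbonyl carbon C8 are the four substituents of C4 in the reactant of `C[B:7](C)[C:4](C)(C)[C:8](c1ccco1)=[O:3]>>C[B:7](C)[O:3][C:8](c1ccco1)=[C:4](C)C`. The step drawn here, read from left to right, is a 1,3-shift of boron from carbon to oxygen in an alpha-boryl ketone. B7 carries two methyl groups besides C4, so all three of its neighbours are carbon atoms. C8 bears the carbonyl oxygen O3 and a furan ring, attached through the ring carbon next to the ring oxygen. O3 has C8 as its one neighbour. B7 and O3 stand at the two ends of a chain of four atoms that runs through C4 and C8. B7-C4 breaks and B7-O3 forms. C4-C8 rises to a double bond, and C8-O3 drops to a single bond. In the product, B7 bears O3 and its two methyl groups, and O3 joins B7 to C8; C4 holds its two methyl groups and the new double bond to C8, which also bears the furan ring. On geometries from B3LYP-D3(BJ)/def2-SVP throughout: electronic energies in the gas phase, with barriers from the reactant at its lowest located minimum. Between M06-2X/def2-TZVP and ωB97M-V/def2-TZVP this step's barrier moves by +0.9 kcal/mol: from 9.5 kcal/mol to 10.4 kcal/mol. In its class the 88 steps computed alike have a median move of +0.5 kcal/mol; the middle eight tenths reach from +0.1 kcal/mol to +1.0 kcal/mol: this step lies inside that span. A small median move, +0.5 kcal/mol: the allowance is what to mind; for a next step of this class computed alike, add the class's median to its barrier at M06-2X/def2-TZVP and allow 0.5 kcal/mol either way for the barrier at ωB97M-V/def2-TZVP: the sum lay that near in eight of ten or more of the steps counted. This step's own barriers, 9.5 kcal/mol at M06-2X/def2-TZVP and 10.4 kcal/mol at ωB97M-V/def2-TZVP, differ by 0.9 kcal/mol; the class's median added gives a sum of 10.0 kcal/mol, 0.4 kcal/mol away: within the allowance. This step does not belong to the 88 steps counted.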